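`CO[C:1](C)=[C:2]=O.COC(C[CH:3]=[O:6])OC`

Two bonds to make, C1-C3 and C2-O6, in `CO[C:1](C)=[C:2]=O.COC(C[CH:3]=[O:6])OC>>COC(C[C@@H:3]1[C@:1](C)(OC)[C:2](=O)[O:6]1)OC`. C1-C2 drops to a single bond, and C3-O6 drops to a single bond. Nothing leaves and nothing is added: every atom of the two partners is still there in the product, `COC(C[C@H]1OC(=O)[C@@]1(C)OC)OC`.

Start with the ketene, `CO[C:1](C)=[C:2]=O`. C1 carries a methyl group and a methoxy group and is double-bonded to C2, and C2 is double-bonded to its own oxygen, which stays a carbonyl oxygen in the product. The other partner, `COC(C[CH:3]=[O:6])OC`, is an aldehyde: C3 carries one hydrogen and is double-bonded to O6, and a methylene group links C3 to a carbon with two methoxy groups. That acetal end is a bystander, since none of its bonds changes. No atom carries a formal charge on either side.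

Now count neighbours at the four reacting atoms. C1 has three in the ketene and four in the product, where it is joined to the methyl carbon, the methoxy oxygen, C2 and C3. C2 has two and then three: C1, its own oxygen and O6. C3 has three and then four: the methylene carbon, its hydrogen, O6 and C1. O6 has one and then two, C3 and C2. Read round, the atoms C1, C2, O6 and C3 close a four-membered ring, so the product is a lactone with its carbonyl at C2 and with O6 as the ring oxygen. C1 and C3 are stereocentres as drawn, C3 bearing the side chain that ends in the acetal.

How high is the barrier to this step?

Each number in a solvent rests on single points at the gas-phase geometries, in electronic energy at B3LYP-D3(BJ)/def2-SVP, and is set against the gas phase; the barrier is counted from the complex of the two partners; up to 0.5 kcal/mol counts as about the same. The calculation finds a barrier of 19.6 kcal/mol in the gas phase. The conductor-like model lowers the barrier by 1.1 kcal/mol in acetonitrile and lowers it by 0.6 kcal/mol in toluene. SMD lowers the barrier by 1.2 kcal/mol in acetonitrile and lowers it by 0.5 kcal/mol in toluene: the second counts as about the same as in the gas phase. Which of the two continuum models is used, the conductor-like one or SMD, moves the barrier by no more than 0.5 kcal/mol for either solvent. By charge is meant the IAO charge. The labelled atoms are C1, the ketene carbon bearing the methyl and methoxy groups, C2, the ketene carbon bearing its own oxygen, C3, the aldehyde carbon, and O6, the aldehyde oxygen; C1-C3 and C2-O6 are the new bonds, and C1-C2 and C3-O6 each drops to a single bond. At the transition state the labelled atoms bear about as much charge, signs aside, as at the reactant end of the path. Of every 100 steps computed alike whose labelled atoms bear about as much charge, signs aside, at the transition state, acetonitrile in the conductor-like model lowers the barrier in 54, leaves it about the same in 33 and raises it in 13: this step is one of the 54 with the lower barrier; in SMD acetonitrile lowers this step's barrier.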